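Start with what is drawn. The furan `N#C[c:8]1[cH:5][cH:9]o[cH:6]1` is a five-membered ring with one oxygen, and it carries a cyano group on C8. C8 sits between C6, a carbon next to the ring oxygen, and C5. On the other side of the oxygen stands C9, which is joined to C5. The partner `C[N:7]=[O:3]` is small: a methyl group on N7, and N7 doubly bonded to O3.

The product `C[N:7]1[O:3][C@H:6]2O[C@@H:9]1[CH:5]=[C:8]2C#N` tells which ends meet. C9-N7 forms and C6-O3 forms. Both carbons that take a new bond are the ones flanking the ring oxygen, and the oxygen end of the nitroso compound goes to C6, the carbon beside the one with the cyano group. Within the old furan, C9-C5 drops to a single bond and C8-C6 drops to a single bond, while C5-C8 rises to a double bond that still holds the cyano group. N7-O3 drops to a single bond. With labels the whole step is `N#C[c:8]1[cH:5][cH:9]o[cH:6]1.C[N:7]=[O:3]>>C[N:7]1[C@@H:9]2O[C@@H:6]([C:8](C#N)=[CH:5]2)[O:3]1`. At the saddle point the reacting atoms make a ring of six atoms, and the approach located is the exo one.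

The saddle point and the minima on both sides were optimised at B3LYP-D3(BJ)/def2-SVP; every other level named below was applied as a single point to those same structures. Two things are open for somebody who wants to quote a number. How high is the barrier at each level? What does each level say about the reaction energy?

A word on bookkeeping comes before any energy: barriers are counted from the separated molecules; unless something else is named they are given in electronic energy, in the gas phase, at B3LYP-D3(BJ)/def2-SVP.

As for the height of the barrier, with the saddle point and the minima on both sides kept as optimised at B3LYP-D3(BJ)/def2-SVP, the barrier in electronic energy above the separated molecules in the gas phase comes to 18.6 kcal/mol at B3LYP-D3(BJ)/def2-SVP, 17.8 kcal/mol at B3LYP-D3(BJ)/6-31G(d), 22.5 kcal/mol at B3LYP-D3(BJ)/def2-TZVP, 22.1 kcal/mol at M06-2X/6-31G(d), 25.6 kcal/mol at M06-2X/def2-TZVP and 26.5 kcal/mol at ωB97X-D/def2-TZVP.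

Now the energy of the product against the two starting molecules. The geometry's own level returns a reaction energy of -3.1 kcal/mol in electronic energy between the separate, relaxed molecules of the two sides at B3LYP-D3(BJ)/def2-SVP in the gas phase. Next comes a reaction energy of -5.1 kcal/mol in electronic energy between the separate, relaxed molecules of the two sides at B3LYP-D3(BJ)/6-31G(d)//B3LYP-D3(BJ)/def2-SVP in the gas phase. The third entry is a reaction energy of 1.0 kcal/mol in electronic energy between the separate, relaxed molecules of the two sides at B3LYP-D3(BJ)/def2-TZVP//B3LYP-D3(BJ)/def2-SVP in the gas phase. Then there is a reaction energy of -9.5 kcal/mol in electronic energy between the separate, relaxed molecules of the two sides at M06-2X/6-31G(d)//B3LYP-D3(BJ)/def2-SVP in the gas phase. After it stands a reaction energy of -5.4 kcal/mol in electronic energy between the separate, relaxed molecules of the two sides at M06-2X/def2-TZVP//B3LYP-D3(BJ)/def2-SVP in the gas phase. The list closes with a reaction energy of -2.4 kcal/mol in electronic energy between the separate, relaxed molecules of the two sides at ωB97X-D/def2-TZVP//B3LYP-D3(BJ)/def2-SVP in the gas phase.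

What remains is how each barrier stands against that of the geometry's own level, taken in the same order. In electronic energy in the gas phase, the change from B3LYP-D3(BJ)/def2-SVP to B3LYP-D3(BJ)/6-31G(d)//B3LYP-D3(BJ)/def2-SVP moves the barrier, counted from the separated molecules, by 0.8 kcal/mol, which counts as about the same. In electronic energy in the gas phase, the change from B3LYP-D3(BJ)/def2-SVP to B3LYP-D3(BJ)/def2-TZVP//B3LYP-D3(BJ)/def2-SVP raises the barrier, counted from the separated molecules, by 3.8 kcal/mol. In electronic energy in the gas phase, the change from B3LYP-D3(BJ)/def2-SVP to M06-2X/6-31G(d)//B3LYP-D3(BJ)/def2-SVP raises the barrier, counted from the separated molecules, by 3.5 kcal/mol. In electronic energy in the gas phase, the change from B3LYP-D3(BJ)/def2-SVP to M06-2X/def2-TZVP//B3LYP-D3(BJ)/def2-SVP raises the barrier, counted from the separated molecules, by 7.0 kcal/mol. In electronic energy in the gas phase, the change from B3LYP-D3(BJ)/def2-SVP to ωB97X-D/def2-TZVP//B3LYP-D3(BJ)/def2-SVP raises the barrier, counted from the separated molecules, by 7.9 kcal/mol.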